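Question: follow the loss of methane from `C#C[CH:2]([CH3:8])/[N:7]=[CH:4]\C` along its path, and say where the transition state lies and how the three bonds of the reacting ring stand there.

The bonds change in a ring of three atoms: C2, C8 and H2. In the reactant, written with labels as `C#C[CH:2](/[N:7]=[CH:4]\C)[CH3:8]`, C2 carries four groups: the ethynyl group, the imine nitrogen N7, the methyl carbon C8 and the hydrogen H2. C8 and H2 are both bonded to C2 and are joined to each other by nothing. In the products `C#C[C-:2]=[N+:7]=[CH:4]C` and `[CH4:8]` this is turned round. C8-C2 breaks, C2-H2 breaks, and C8-H2 forms, so the methyl group leaves with the hydrogen as methane. What stays is a chain in which C2 bears a formal negative charge and N7 a formal positive charge, with N7 drawn doubly bonded to C2 on one side and to C4 on the other. C2-N7 rises to a double bond in the drawing.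

Three things are open. Where on the path does the transition state lie? How do the three ring bonds stand at that place? How high is the barrier?

Two conventions are needed for the answer. On energies, barriers are counted from the minimum at the reactant end of the path; unless something else is named they are given in electronic energy, in the gas phase, at B3LYP-D3(BJ)/def2-SVP. On the bonds, by bond order is meant the Wiberg bond order in the IAO basis, by charge the IAO charge.

The place to look at in the molecule is the top of the path, where the methyl carbon, the hydrogen and C2 make up the ring. The calculation gives that at 48% of the stretch of the path in which the bonds change the electronic energy at B3LYP-D3(BJ)/def2-SVP in the gas phase is 68.4 kcal/mol above the minimum at the reactant end of the path, with C8-H2 at 1.51 Å (bond order 0.28), C2-H2 at 1.19 Å (0.64), C8-C2 at 2.30 Å (0.38). As for the position of this saddle point, judged by how far the bond changes have come, the transition state is early. On the carbon-carbon bond of the ring against the bond that forms, at the transition state, C8-C2 is further along than C8-H2. Against the other bond that breaks, at the transition state, C8-C2 is further along than C2-H2. As for the course of the whole path, the path runs in one stage.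

The height of the barrier comes next. The calculation gives a 68.4 kcal/mol barrier in electronic energy above the minimum at the reactant end of the path at B3LYP-D3(BJ)/def2-SVP in the gas phase. With the energy taken at a second level on the same geometry, it gives an 80.6 kcal/mol barrier in electronic energy above the minimum at the reactant end of the path at ωB97M-V/def2-TZVP//B3LYP-D3(BJ)/def2-SVP in the gas phase.

What remains is the product end of the stretch. The things to look at there are the distance of the methane carbon from C2, the distance of H2 from C2, and the new bond inside the methane. The calculation gives that at 98% of the stretch of the path in which the bonds change the electronic energy at B3LYP-D3(BJ)/def2-SVP in the gas phase is 42.5 kcal/mol above the minimum at the reactant end of the path, with C8-H2 at 1.10 Å (bond order 0.91), C2-H2 at 1.86 Å (0.06), C8-C2 at 2.66 Å (0.03).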